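`Cl[C:8]#[N+:6][O-:1].CO/[CH:9]=[CH:4]\C`

Five atoms make up the ring in which the bonds change: O1, N6 and C8 of one molecule, C9 and C4 of the other. The whole reaction is drawn as `Cl[C:8]#[N+:6][O-:1].CO/[CH:9]=[CH:4]\C>>CO[C@H:9]1[C:8](Cl)=[N:6][O:1][C@H:4]1C`. The chlorinated molecule, `Cl[C:8]#[N+:6][O-:1]`, is a chain of oxygen, nitrogen and carbon: O1 carries a formal negative charge, N6 carries a formal positive charge, and N6 is joined to C8 by a triple bond. C8 bears a chlorine atom as its one substituent. The enol ether `CO/[CH:9]=[CH:4]\C` has a carbon-carbon double bond between C9 and C4. C9 bears a methoxy group and one hydrogen, and C4 bears a methyl group and one hydrogen. As drawn, the methoxy and methyl groups stand on the same side of the double bond.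

In the reaction, C8-C9 forms and joins the chlorine-bearing carbon to the methoxy-bearing carbon. In the same step, O1-C4 forms and joins the negatively charged oxygen to the methyl-bearing carbon. C9-C4 drops to a single bond, and C8-N6 drops to a double bond. N6 remains bonded to O1, and the formal charges on O1 and N6 are absent from the drawn product. The product, `CO[C@H:9]1[C:8](Cl)=[N:6][O:1][C@H:4]1C`, is a neutral five-membered ring that runs O1, N6, C8, C9, C4 and back to O1. Its one double bond lies between N6 and C8. The chlorine atom stays on C8, the methoxy group stays on C9, and the methyl group stays on C4, the ring carbon bonded to O1. C9 and C4 are neighbours in the ring, each keeps its hydrogen, and both are drawn as stereocentres.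

43 reactions that we have computed ourselves make up a card of this reaction's class: each, as drawn, a 1,3-dipolar cycloaddition of a nitrile oxide to an alkene, each with a path that joins its two ends; all of them pair a nitrile oxide with a (Z)-1,2-disubstituted alkene, and vary in the group on the nitrile oxide's carbon and in the (Z) group across the double bond from the methyl group. Energies are electronic energies at ωB97M-V/def2-TZVP//B3LYP-D3(BJ)/def2-SVP in the gas phase; a barrier counts from the separated molecules. On the card the middle eight tenths of the barriers run from 7.0 kcal/mol to 14.9 kcal/mol, around a median of 10.3 kcal/mol. With each member left out in turn, the median of the others misses its barrier by 2.7 kcal/mol on the mean and comes within two kcal/mol for 37% of them. For this reaction the estimate, the median of the other members, is 10.2 kcal/mol. Its calculated barrier is 12.2 kcal/mol. Against the card's middle eight tenths this barrier lies inside the span. The estimate missed by 2.0 kcal/mol, too low; that is smaller than the card's mean error of 2.7 kcal/mol. At the saddle point, C8-C9: between 2.18 Å and 2.34 Å in eight of ten of the card's reactions, 2.24 Å by the card's estimate, 2.37 Å in the calculation; O1-C4: between 2.32 Å and 2.65 Å in eight of ten of the card's reactions, 2.48 Å by the card's estimate, 2.35 Å in the calculation. As judged by how far its bonds have changed, the saddle point is early.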